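`N#C[C:6]([CH:5]=[CH2:9])=[CH2:7].c1csc([CH:8]=[O:2])c1>>N#C[C:6]1=[CH:5][CH2:9][C@H:8](c2cccs2)[O:2][CH2:7]1`

`C[C:6]([CH:5]=[CH2:9])=[CH2:7].c1csc([CH:8]=[O:2])c1>>C[C:6]1=[CH:5][CH2:9][C@H:8](c2cccs2)[O:2][CH2:7]1`

Taken from left to right as drawn, the one reaction is a hetero-Diels-Alder reaction of a diene with a heterodienophile and so is the other.

The cyano member and the methyl member share the same aldehyde partner, which carries a thiophene ring on C8 and has a double bond C8-O2, and in each the second partner is a diene with the carbon chain C7, C6, C5, C9. Two separate molecules stand on the left-hand side of each reaction. One molecule stands on the right-hand side, with a six-membered ring made up of O2, C7, C6, C5, C9 and C8. Two bonds form: C9-C8 joins a diene end to the aldehyde carbon, and C7-O2 joins the other diene end to the aldehyde oxygen. C9-C5, C6-C7 and C8-O2 each drop to a single bond, and C5-C6 rises to a double bond. The one group that is changed stands on C6: a cyano group in the cyano member, a methyl group in the methyl member. On the left-hand side, C6 is an inner diene carbon. On the right-hand side, it is a ring carbon at the C5-C6 double bond. On both sides, the group sits on an atom whose bonds change, and C6 is next to C7.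

Structures are not part of the comparison: reactants and products are those of B3LYP-D3(BJ)/def2-SVP, and so are the harmonic frequencies; the reaction energies compared come from the single level B3LYP-D3(BJ)/def2-SVP, for the gas phase; lower means further towards the negative; at 1.0 kcal/mol or less apart, two reaction energies are too close to call; a reaction energy is, for both members, the difference between the separate, relaxed molecules of the two sides, left-hand side subtracted from right-hand side; in the free energies the temperature is 298.15 K and each molecule is an ideal gas at 1 atm; both reactions join two molecules into one; the entropy lost with the free motion of two molecules enters only the free energy, with a plus sign.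

The reaction energies in electronic energy are -22.7 kcal/mol (the cyano member) and -22.0 kcal/mol (the methyl member): too close to call, the difference being 0.7 kcal/mol.

In free energy the cyano member shows a reaction energy of -5.0 kcal/mol, the methyl member one of -3.8 kcal/mol; the difference comes to 1.2 kcal/mol, and the lower value belongs to the cyano member.

Subtracting the cyano member's reaction energy from the methyl member's gives the energy of a formal exchange: the methyl member's reaction forwards, the cyano member's backwards.

The step from electronic energy to free energy changes the reaction energy of the cyano member by +17.7 kcal/mol and that of the methyl member by +18.2 kcal/mol; with its sign, the difference is +0.7 kcal/mol before and +1.2 kcal/mol after the change, 0.5 kcal/mol apart.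

The count for this class covers 479 pairs built from 470 reactions: a pair's difference changes by a median of 0.3 kcal/mol, against 18.9 kcal/mol for a reaction energy alone, both as sizes; in eight pairs out of ten the change is 0.7 kcal/mol or less; a lower member can be named in electronic energy in 337 pairs: in free energy the same member is lower in 317, the other in none, and the call is too close in 20; this pair was itself counted.

Looking ahead to the next pair of this class, the difference in free energy can be put equal to the one in electronic energy, a rule that is off by 0.7 kcal/mol or less eight times out of ten; the lower member stays the lower in 317 of 337 pairs that can be ranked; single reaction energies are shifted at least twice as much, 18.9 kcal/mol against 0.3 kcal/mol in the median; agreement between the two settings is counted; the accuracy of the harmonic treatment is a separate matter.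

In this pair the difference changes by 0.5 kcal/mol, within the rule's 0.7 kcal/mol; and a ranking is possible in free energy (the cyano member lower) but not in electronic energy.

How often such an estimate holds was counted on some computed cases of the class; for further cases it may hold less often.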